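`C[N+:1](=[CH2:5])[N-:3]C(=O)C(F)(F)F.Brc1ccc([C:9]#[CH:8])cc1>>C[N:1]1[CH2:5][CH:8]=[C:9](c2ccc(Br)cc2)[N:3]1C(=O)C(F)(F)F`

`C[N+:1](=[CH2:5])[N-:3]C(=O)C(F)(F)F.N#CC[C:9]#[CH:8]>>C[N:1]1[CH2:5][CH:8]=[C:9](CC#N)[N:3]1C(=O)C(F)(F)F`

The two reactions shown share their class: either one, taken from left to right as drawn, is a 1,3-dipolar cycloaddition of an azomethine imine to an alkyne.

Both the 4-bromophenyl member and the cyanomethyl member begin from one azomethine imine, `[CH2:5]=[N+:1](C)[N-:3]C(=O)C(F)(F)F`: N1 carries a methyl group and a positive formal charge and is doubly bonded to the methylene carbon C5, while N3, bonded to N1, carries a negative formal charge and a trifluoroacetyl group. The other molecule on the left-hand side is in each case a terminal alkyne, with hydrogen on C8 and the varied group on C9: `[CH:8]#[C:9]c1ccc(Br)cc1` in the 4-bromophenyl member, `[CH:8]#[C:9]CC#N` in the cyanomethyl member. On the right-hand side stands a single molecule, `C[N:1]1[CH2:5][CH:8]=[C:9](c2ccc(Br)cc2)[N:3]1C(=O)C(F)(F)F` in the 4-bromophenyl member and `C[N:1]1[CH2:5][CH:8]=[C:9](CC#N)[N:3]1C(=O)C(F)(F)F` in the cyanomethyl member, with a five-membered ring of N1, C5, C8, C9 and N3. This ring has two bonds that the left-hand side lacks: C5-C8 and N3-C9. The double bond C5-N1 drops to a single bond, the triple bond C8-C9 is a double bond in the ring, and the formal charges on N1 and N3 are gone. The one group that is changed is the substituent on C9. In the 4-bromophenyl member it is a 4-bromophenyl group, joined to C9 through a ring carbon; in the cyanomethyl member it is a cyanomethyl group, joined to C9 through its methylene carbon. C9 is itself an atom whose bonds change: on the left-hand side the group sits on an alkyne carbon, on the right-hand side on a ring carbon bonded to N3. The bromine atom and the cyano group stand further off.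

At neither level is a structure relaxed again: reactants and products stand as optimised at B3LYP-D3(BJ)/def2-SVP; reaction energies are ranked with their signs, the more negative being the lower, and not ranked at 1.0 kcal/mol or less apart; one definition serves both members: right-hand side less left-hand side, taken between the separate, relaxed molecules of the two sides; the four reaction energies are electronic energies, computed for the gas phase.

The 4-bromophenyl member's reaction energy at B3LYP-D3(BJ)/def2-SVP amounts to -59.7 kcal/mol, the cyanomethyl member's to -63.9 kcal/mol: the cyanomethyl member is lower in reaction energy by 4.2 kcal/mol.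

At B3LYP-D3(BJ)/def2-TZVP, -50.4 kcal/mol is computed as the reaction energy of the 4-bromophenyl member, -54.5 kcal/mol as that of the cyanomethyl member, so that the cyanomethyl member lies 4.1 kcal/mol lower.

The difference, the cyanomethyl member's reaction energy less the 4-bromophenyl member's, is what a formal exchange would cost or give: the cyanomethyl member's reaction forwards together with the 4-bromophenyl member's backwards.

Between B3LYP-D3(BJ)/def2-SVP and B3LYP-D3(BJ)/def2-TZVP the shifts in reaction energy are +9.3 kcal/mol for the 4-bromophenyl member, +9.4 kcal/mol for the cyanomethyl member; that takes the difference from -4.2 kcal/mol to -4.1 kcal/mol: a change of 0.1 kcal/mol.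

From 257 reactions of this class 263 pairs were formed and counted: one reaction energy shifts by 9.1 kcal/mol and a pair's difference by 0.4 kcal/mol (median sizes); in eight pairs out of ten the difference changes by 0.8 kcal/mol at most; ranking is possible at B3LYP-D3(BJ)/def2-SVP for 197 pairs: at B3LYP-D3(BJ)/def2-TZVP the ranking comes out the same in 189, opposite in none, too close to call in 8; the pairs counted for the class include this pair.

If a pair is a new one of this class, the difference at B3LYP-D3(BJ)/def2-SVP is kept as the estimate at B3LYP-D3(BJ)/def2-TZVP, with 0.8 kcal/mol either way covering eight cases out of ten; in 189 of the 197 ranked pairs the lower member stays the same; a difference changes by 0.4 kcal/mol in the median, a reaction energy on its own shifts by 9.1 kcal/mol: at least twice as much; the 0.8 kcal/mol reflects how the differences scatter, not how accurate either level is.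

This pair's own difference changes by 0.1 kcal/mol between the two settings, within the rule's 0.8 kcal/mol; at B3LYP-D3(BJ)/def2-SVP as at B3LYP-D3(BJ)/def2-TZVP, the lower reaction energy belongs to the cyanomethyl member.

How often such an estimate holds was counted on some computed cases of the class; for further cases it may hold less often.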